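I start at the one place that changes. The methylene next to the aldehyde carbon bears a group, and four groups are tried there: pentafluorophenyl, fluoro, 3-furyl and 4-pyridyl. Everything else stays put. I write out one member to have the atoms in front of me: `Cl[C:3]([CH:2]=[CH2:4])=[CH2:6].Fc1c(F)c(F)c(C[CH:1]=[O:7])c(F)c1F>>Fc1c(F)c(F)c(C[C@H:1]2[CH2:4][CH:2]=[C:3](Cl)[CH2:6][O:7]2)c(F)c1F`. The diene `C=CC(=C)Cl` is common to all four. The aldehyde changes, and here it is `O=CCc1c(F)c(F)c(F)c(F)c1F`.

Now the bonds. C4 of the diene meets C1 of the aldehyde, and C6 of the diene meets O7. Two bonds form, C4-C1 and C6-O7. The reacting atoms C1, C4, C2, C3, C6 and O7 make a ring of six atoms at the transition state. C1-O7 drops to a single bond. C4-C2 drops to a single bond, and so does C3-C6. C2-C3 rises to a double bond. The chlorine stays on C3, and that carbon ends up in the double bond of the new ring.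

Where does the varied group sit relative to all this? Outside that ring. It hangs on the methylene attached to C1, with that methylene between it and the reacting carbon. I commit to that picture for all four members.

Next I sort them by what is drawn. The fluoro member, `O=CCF`, stands alone, with one fluorine atom on the methylene and no ring. The other three carry a ring, joined through a ring carbon. The 3-furyl ring, in `O=CCc1ccoc1`, has five atoms, and one of them is oxygen. The 4-pyridyl ring, in `O=CCc1ccncc1`, has six atoms, and its nitrogen lies straight across from the carbon that joins the methylene. The pentafluorophenyl ring also has six atoms, all carbon, with fluorine on five of them. That gives me two pairs as well: the two members that carry fluorine, and the two whose ring holds oxygen or nitrogen.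

Two questions are open. How high is the climb for each member? Does anything else change from member to member along with it?

I need the convention before any energy. Unless something else is named, barriers are counted from the separated molecules and given in electronic energy, in the gas phase, at ωB97M-V/def2-TZVP//B3LYP-D3(BJ)/def2-SVP.

I set the two members that carry fluorine side by side: the barrier in electronic energy above the separated molecules at ωB97M-V/def2-TZVP//B3LYP-D3(BJ)/def2-SVP in the gas phase for the pentafluorophenyl member, 24.3 kcal/mol, and that for the fluoro member, 23.8 kcal/mol, are about the same. Now I take the pair whose rings hold oxygen or nitrogen: the barrier in electronic energy above the separated molecules at ωB97M-V/def2-TZVP//B3LYP-D3(BJ)/def2-SVP in the gas phase for the 3-furyl member, 25.8 kcal/mol, and that for the 4-pyridyl member, 24.8 kcal/mol, are about the same. Across all four, the calculation finds a range of 2.0 kcal/mol between the lowest and the highest value of the barrier in electronic energy above the separated molecules at ωB97M-V/def2-TZVP//B3LYP-D3(BJ)/def2-SVP in the gas phase in the series. The optimised structures carry a second spread of their own, a range of 2.8 kcal/mol between the lowest and the highest value of the barrier in electronic energy above the separated molecules at B3LYP-D3(BJ)/def2-SVP in the gas phase in the series.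

I take one quantity at a time, and the reaction energy is the natural start. I note a reaction energy of -29.6 kcal/mol in electronic energy between the separate, relaxed molecules of the two sides at ωB97M-V/def2-TZVP//B3LYP-D3(BJ)/def2-SVP in the gas phase for the pentafluorophenyl member. Beside it I put a reaction energy of -30.5 kcal/mol in electronic energy between the separate, relaxed molecules of the two sides at ωB97M-V/def2-TZVP//B3LYP-D3(BJ)/def2-SVP in the gas phase for the fluoro member. Then I write down a reaction energy of -29.2 kcal/mol in electronic energy between the separate, relaxed molecules of the two sides at ωB97M-V/def2-TZVP//B3LYP-D3(BJ)/def2-SVP in the gas phase for the 3-furyl member. The list closes with a reaction energy of -29.9 kcal/mol in electronic energy between the separate, relaxed molecules of the two sides at ωB97M-V/def2-TZVP//B3LYP-D3(BJ)/def2-SVP in the gas phase for the 4-pyridyl member.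

Next I look at the saddle point itself. What do the two new contacts measure there? The optimised structure has lengths of 2.05 Å for C4-C1 and 2.02 Å for C6-O7 at the transition state of the pentafluorophenyl member. Then come lengths of 2.03 Å for C4-C1 and 2.04 Å for C6-O7 at the transition state of the fluoro member. Then I read lengths of 2.03 Å for C4-C1 and 2.03 Å for C6-O7 at the transition state of the 3-furyl member. The set is complete with lengths of 2.02 Å for C4-C1 and 2.04 Å for C6-O7 at the transition state of the 4-pyridyl member.

Distances are one thing, and bonding is another. I fix the measure for the next question: bond orders are Wiberg bond orders in the IAO basis, at B3LYP-D3(BJ)/def2-SVP. How far has each new bond come at the transition state? I go through the members in the same sequence. C4-C1 has covered 47% of the way to its product bond order at the transition state of the pentafluorophenyl member, and C6-O7 has covered 37% of the way to its product bond order. C4-C1 has covered 46% of the way to its product bond order at the transition state of the fluoro member, and C6-O7 has covered 37% of the way to its product bond order. C4-C1 has covered 48% of the way to its product bond order at the transition state of the 3-furyl member, and C6-O7 has covered 37% of the way to its product bond order. C4-C1 has covered 48% of the way to its product bond order at the transition state of the 4-pyridyl member, and C6-O7 has covered 36% of the way to its product bond order.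

Where on the path does the saddle point lie? The transition state is central in all four members.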